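Look at the groups on the reacting atoms of this step: `CC(=O)/[CH:1]=[N+:8](/C)[O-:3].C[C:2]#[C:7]Br>>CC(=O)[C@H:1]1[N:8](C)[O:3][C:2](C)=[C:7]1Br`. The step drawn here, read from left to right, is a 1,3-dipolar cycloaddition of a nitrone to an alkyne. What sits on the carbon end of the nitrone? C1 carries an acetyl group and one hydrogen. N8 carries a methyl group and the formal positive charge, and O3 carries the formal negative charge. And the alkyne? Its two ends are unlike: C2 carries a methyl group and C7 a bromine atom, with a triple bond between them. What do you find on the right-hand side? One molecule, built on a five-membered ring of C1, N8, O3, C2 and C7. Which bonds are new? C1-C7 forms, joining the carbon with the acetyl group to the carbon with the bromine atom. O3-C2 forms, joining the oxygen to the carbon with the methyl group. Which bonds are gone? No pair of atoms bonded on the left is unbonded on the right. C1-N8 drops to a single bond, and C7-C2 drops to a double bond. Neither formal charge appears in the product. C1 stands there as a stereocentre, with the configuration as drawn. For both reaction energies the reactant side's energy is taken off the product side's: a difference between the separate, relaxed molecules of the two sides; throughout this class two molecules become one; energies, geometries and harmonic frequencies alike come from B3LYP-D3(BJ)/def2-SVP, gas phase. This step's reaction energy is -51.1 kcal/mol in electronic energy and -48.2 kcal/mol with zero-point energy: a correction of +2.9 kcal/mol. The correction is a change in zero-point energy, the energy that every vibration keeps even at absolute zero: where two molecules join, part of their translation and rotation turns into new vibrations, which add to the product side's zero-point energy. Over 22,029 computed steps of every class in which two molecules become one (up to 28 non-hydrogen atoms), the corrections have their median at +4.5 kcal/mol; +3.4 kcal/mol to +5.6 kcal/mol holds four in five; without a class to go by, the estimate is the electronic reaction energy plus 4.5 kcal/mol, give or take 1.1 kcal/mol. That count is mostly of cycloadditions, though, and a whole class of any kind can lie outside its margin. Among 424 counted steps of this class the median correction is +3.9 kcal/mol; +3.3 kcal/mol to +4.3 kcal/mol holds four in five; this step's own correction lies under that range. The reaction energy with zero-point energy of a further step of this class is estimated by its electronic reaction energy plus 3.9 kcal/mol, the margin being 0.6 kcal/mol, that range's farthest reach from its median; both margins are on the correction between the two kinds of energy, neither on the level's own error. Worked on this step, the rule by the count of molecules gives -46.6 kcal/mol; computed: -48.2 kcal/mol; 1.6 kcal/mol apart, outside the count's margin of 1.1 kcal/mol. By the class's median, -51.1 kcal/mol plus 3.9 kcal/mol, the estimate for this step is -47.2 kcal/mol: a gap of 1.0 kcal/mol to the computed -48.2 kcal/mol, outside the class's margin of 0.6 kcal/mol; of the two the class's rule lands nearer.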